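`CC(N(C)C)[CH2:7][CH2:5][NH2:8]`

Two bonds have to break and one has to form. C7-C5 breaks, C5-H5 breaks, and C7-H5 forms. The reactant `CC(N(C)C)[CH2:7][CH2:5][NH2:8]` carries a primary amino group, N8, on the terminal carbon C5. C5 is joined to the methylene carbon C7, and C7 leads on to the carbon that bears the dimethylamino group and a methyl group. In the step `CC(N(C)C)[CH2:7][CH2:5][NH2:8]>>[NH2+:8]=[CH-:5].CC(N(C)C)[CH3:7]` the hydrogen H5 leaves C5 and ends on the neighbouring carbon C7, while the bond between these two carbons is given up. The chain is thereby cut at its end. One fragment is the saturated amine `CC([CH3:7])N(C)C`, in which C7 has become a methyl carbon. The other is the small species `[CH-:5]=[NH2+:8]`, drawn with a formal negative charge on C5 and a formal positive charge on N8. C5-N8, a single bond in the reactant, rises to a double bond as drawn in this fragment.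

At the saddle point C5, H5 and C7 form a three-membered ring of reacting atoms. The fourth atom involved, N8, stands outside that ring, and with it the changing bond C5-N8.

The saddle point and the minima on both sides of it were optimised at B3LYP-D3(BJ)/def2-SVP in the gas phase. Every other level enters as a single point on those structures. What remains open can be put as questions. How high is the barrier for moving a hydrogen between two adjacent carbons while their bond is cut? How does the value depend on the level at which the energy is evaluated? How does the energy of the product end compare with that of the reactant end?

A convention comes before any energy: barriers are counted from the minimum at the reactant end of the path; unless something else is named they are given in electronic energy, in the gas phase, at B3LYP-D3(BJ)/def2-SVP.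

For the height of the saddle point, the barrier in electronic energy above the minimum at the reactant end of the path in the gas phase, always with the saddle point and the minima on both sides as optimised at B3LYP-D3(BJ)/def2-SVP, comes to 75.6 kcal/mol at B3LYP-D3(BJ)/def2-SVP, 76.0 kcal/mol at B3LYP/def2-SVP, 82.9 kcal/mol at M06-2X/def2-TZVP and 82.6 kcal/mol at ωB97M-V/def2-TZVP.

The reaction energies are a separate matter. The geometry's own level yields a 51.6 kcal/mol reaction energy in electronic energy between the minima at the two ends of the path at B3LYP-D3(BJ)/def2-SVP in the gas phase. With the dispersion term left out, the same step has a 51.4 kcal/mol reaction energy in electronic energy between the minima at the two ends of the path at B3LYP/def2-SVP//B3LYP-D3(BJ)/def2-SVP in the gas phase. Next in the series stands a 52.7 kcal/mol reaction energy in electronic energy between the minima at the two ends of the path at M06-2X/def2-TZVP//B3LYP-D3(BJ)/def2-SVP in the gas phase. The remaining level returns a 51.4 kcal/mol reaction energy in electronic energy between the minima at the two ends of the path at ωB97M-V/def2-TZVP//B3LYP-D3(BJ)/def2-SVP in the gas phase.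

The shifts of the barrier are taken in the same order of levels. Set against B3LYP-D3(BJ)/def2-SVP, B3LYP/def2-SVP//B3LYP-D3(BJ)/def2-SVP moves the barrier, counted from the minimum at the reactant end of the path, by 0.3 kcal/mol, which counts as about the same, both in electronic energy in the gas phase. Set against B3LYP-D3(BJ)/def2-SVP, M06-2X/def2-TZVP//B3LYP-D3(BJ)/def2-SVP raises the barrier, counted from the minimum at the reactant end of the path, by 7.3 kcal/mol, both in electronic energy in the gas phase. Set against B3LYP-D3(BJ)/def2-SVP, ωB97M-V/def2-TZVP//B3LYP-D3(BJ)/def2-SVP raises the barrier, counted from the minimum at the reactant end of the path, by 7.0 kcal/mol, both in electronic energy in the gas phase.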